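Start with what hangs on the reacting atoms in `COC(=O)C[N+:4](=[CH2:3])[O-:8].C[C:2]#[CH:6]>>COC(=O)C[N:4]1[CH2:3][CH:6]=[C:2](C)[O:8]1`. As drawn, from left to right, this step is a 1,3-dipolar cycloaddition of a nitrone to an alkyne. The left side holds two molecules. In the nitrone `[CH2:3]=[N+:4]([O-:8])CC(=O)OC`, the methylene carbon C3 is double-bonded to N4, which bears the formal positive charge, while O8 bears the formal negative one. C3 carries only hydrogens beyond that double bond. The third group on N4 is a methylene arm ending in a methyl ester, which puts the ester group one carbon away from N4 and off the reacting atoms. The partner is propyne, `[CH:6]#[C:2]C`, an alkyne with two different ends: C2 carries the methyl group and C6 carries a single hydrogen. The right side is one neutral molecule, `COC(=O)C[N:4]1[CH2:3][CH:6]=[C:2](C)[O:8]1`, with a five-membered ring made of N4, C3, C6, C2 and O8. Two bonds are new on this side. C3-C6 joins the methylene carbon of the nitrone to the hydrogen-bearing alkyne carbon, and O8-C2 joins the oxygen to the methyl-bearing alkyne carbon. Of the bonds already there, C3-N4 drops to a single bond and C6-C2 drops to a double bond. The formal charges on N4 and O8 are gone from the drawing.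

Throughout this class two molecules become one; the level is B3LYP-D3(BJ)/def2-SVP in the gas phase, for geometries and harmonic frequencies too; a reaction energy here is the product side's energy less the reactant side's, taken between the separate, relaxed molecules of the two sides. This step's reaction energy is -54.6 kcal/mol in electronic energy and -50.0 kcal/mol with zero-point energy: a correction of +4.6 kcal/mol. Every vibration keeps some energy even at absolute zero, its zero-point energy; one molecule made from two has more vibrations than the two had together. Over all 22,029 computed steps in which two molecules become one, whatever their class, none larger than 28 non-hydrogen atoms, around a median of +4.5 kcal/mol, four in five of the corrections lie from +3.4 kcal/mol to +5.6 kcal/mol; without a class to go by, the estimate is the electronic reaction energy plus 4.5 kcal/mol, give or take 1.1 kcal/mol. That margin comes from the classes counted, most of them cycloadditions, and holds less often outside them. Within the class, over 424 counted steps, the correction has its median at +3.9 kcal/mol; +3.3 kcal/mol to +4.3 kcal/mol holds four of five; the step told here stands over that range. The class's rule gives a further step's reaction energy with zero-point energy as its electronic reaction energy plus 3.9 kcal/mol, give or take 0.6 kcal/mol, as far as that range reaches from the median; such a margin covers the correction alone and says nothing of how accurate either reaction energy is. For this step the count of molecules alone leads to -50.1 kcal/mol, the calculation to -50.0 kcal/mol: a gap of 0.1 kcal/mol, inside the count's margin of 1.1 kcal/mol. By the class's median, -54.6 kcal/mol plus 3.9 kcal/mol, the estimate for this step is -50.7 kcal/mol: a gap of 0.7 kcal/mol to the computed -50.0 kcal/mol, outside the class's margin of 0.6 kcal/mol; of the two the rule by the count of molecules lands nearer.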